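In `CC(C)OC[C:1][O:8]C`, C1 is a divalent carbon with two neighbours: O8, the oxygen of a methoxy group, and a methylene carbon that carries an isopropoxy group through its oxygen. In `C[SiH3:7]`, Si7 bears one methyl group and three hydrogens, H7 among them. The product drawn on the right is `CC(C)OC[C@H:1]([O:8]C)[SiH2:7]C`. As drawn, from left to right, this step is an insertion of a singlet carbene into the Si-H bond of a hydrosilane.

One molecule of each reactant gives one molecule of product, and the drawing shows no second product. None of the three molecules carries a formal charge. On the product side, C1-Si7 is a new bond, joining the divalent carbon to the silicon. C1-H7 is a new bond as well. The Si7-H7 bond is gone, as H7 passes from Si7 to C1. In the product, C1 has four different substituents: the former H7, Si7, O8 and the methylene carbon. The drawing gives this centre one definite configuration, a feature that the divalent C1 of the reactant does not have. Si7 in the product is bonded to C1, to its methyl group and to two hydrogens.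

All energies are electronic energies in the gas phase; both levels are run on one set of geometries, from B3LYP-D3(BJ)/def2-SVP; reaction energies are differences between the separate, relaxed molecules of the two sides. For this step the calculation gives a reaction energy of -75.9 kcal/mol at B3LYP-D3(BJ)/def2-SVP and of -73.9 kcal/mol at ωB97M-V/def2-TZVP; that is a shift of +2.0 kcal/mol. In this class, with 39 steps counted, the median shift is +2.9 kcal/mol and eight of ten fall between +1.6 kcal/mol and +3.8 kcal/mol; among those counted, this step lies inside that span. For a further step in this class, the reaction energy at ωB97M-V/def2-TZVP is estimated as the one at B3LYP-D3(BJ)/def2-SVP plus 2.9 kcal/mol, with a margin of 1.3 kcal/mol, that span's farthest reach from its median; that margin is on the change of level alone. Worked on this step, -75.9 kcal/mol plus 2.9 kcal/mol makes -73.0 kcal/mol; the value computed at ωB97M-V/def2-TZVP is -73.9 kcal/mol; the two values lie 0.9 kcal/mol apart, inside the margin.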